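The groups next to the metal open this case, in the step `C=C(C)CC[C@H](O)[C@@]1(C)C[C@@H]2OC(=O)C(=C)[C@@H]2C[C:2]1=[O:6].[RuH2:3]<-1<-2(<-[C-]#[O+])<-[P](CC[NH:1]1CC[P]2(C(C)C)C(C)C)(C(C)C)C(C)C>>C=C(C)CC[C@H](O)[C@@]1(C)C[C@@H]2OC(=O)C(=C)[C@@H]2C[C@@H:2]1[O-:6].[RuH+:3]<-1<-2(<-[NH:1](CC[P]2(C(C)C)C(C)C)CC[P]1(C(C)C)C(C)C)<-[C-]#[O+]`. The ligands of Ru3 at the start include carbon monoxide and an amine pincer with two diisopropylphosphino arms. Ruthenium Ru3 also holds H3 and a second hydride, and the amine N1 of the pincer carries H1. What happens here is the shift of a hydride from a pincer complex of ruthenium to a carbonyl group, as far as the ion pair. The partner is a ketone, with O6 on C2 in a six-membered ring. That ring is fused to a five-membered lactone bearing an exocyclic methylene group, and the ring carbon beside C2 holds a methyl group and a side chain with a hydroxyl group and a terminal isopropenyl group. These outer groups carry no labels and stay unchanged in the drawing. The source of both geometries and energies is a neural network potential named OrbMol v2. As drawn, C2-H3 forms, and Ru3-H3 breaks.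

The drawing leaves several matters open. How do the partners lie before the step? How far has H3 travelled at the transition state? Does H3 part from the metal entirely once it reaches C2? What becomes of O6, and does H1 take part?

Take the shape before the step first. At the start the two drawn molecules lie together as a single complex. No bond lengths are given for the start and the end, as too few were checked.

The saddle point comes next, and the moving hydrogen H3 is the first concern. At the transition state C2-H3 reads 1.60 Å, and at the saddle point Ru3-H3 reads 1.82 Å. The angle Ru3-H3-C2 is 143° at the transition state. The pincer amine and the carbonyl group come after it. O6···H1 is 1.98 Å at the saddle point, and the angle N1-H1-O6 measures 143° at the saddle. N1-H1 is 1.03 Å in the transition structure, and O6-C2 comes to 1.26 Å at the saddle point. Ru3-N1 is 2.19 Å in the transition structure.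

After the step, C2 is a stereocentre bearing the former H3 and O6, O6 is an alkoxide, and the ruthenium fragment carries the positive charge. N1, both phosphorus atoms and carbon monoxide all remain on Ru3. The step ends at an ion pair, in which O6 is held by H1 on N1. The drawing omits it, but at the end H3 is still held by Ru3 as well.

The energies come last. OrbMol v2 imitates ωB97M-V/def2-TZVPD; a small network trained at this level on like steps corrected the electronic energies. The step can now be read in order. Barriers count from the starting form, as gas-phase electronic energy. The transfer of H3 costs a 13.1 kcal/mol barrier. Only one starting arrangement and conformer of the partners was followed. The second minimum sits 9.9 kcal/mol above the first. That leaves 3.2 kcal/mol for the reverse step. Electronic energies hold no zero-point energy, while a hydrogen moves in this step.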